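Let us put the step on the board: `Clc1cccc([C@H:3]2[CH:8]=[CH:9][O:5]2)c1>>Clc1cccc(/[CH:3]=[CH:8]/[CH:9]=[O:5])c1`. We begin with what sits on and around the reacting atoms. The left-hand structure holds a four-membered ring with one oxygen and three carbons in it. C3 carries one hydrogen and the chlorophenyl ring, with the chlorine meta to the point of attachment. The ring neighbours of C3 are O5 and C8. C8 and C9 each carry one hydrogen and share the double bond of the ring, and C9 is also bonded to O5. C3 is drawn as a stereocentre on the left and as an alkene carbon on the right.

The right-hand structure is an open chain. The chlorophenyl ring stands on C3, C3 is doubly bonded to C8, and C9 is the carbon of an aldehyde group with O5 as its oxygen. The new alkene is drawn as the E isomer.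

Setting the two sides next to each other, we can write down the changes. O5-C3 breaks. O5-C9 rises to a double bond. C8-C3 rises to a double bond. C9-C8 drops to a single bond.

The step drawn here, read from left to right, is a four-electron ring opening of a 2H-oxete.

Several matters are open for us: the number of stages, the height of the climb and the place of the transition state. For all that comes, energies are given in electronic energy at B3LYP-D3(BJ)/def2-SVP in the gas phase, unless something else is named, and a barrier is counted from the minimum at the reactant end of the path. The bond orders are of Wiberg's kind, in the IAO basis.

How many stages does the path take? The path runs in one stage.

We keep our eye on O5-C3, the one bond that breaks. 24% into the stretch of the path in which the bonds change, the electronic energy at B3LYP-D3(BJ)/def2-SVP in the gas phase stands at 10.6 kcal/mol above the minimum at the reactant end of the path; O5-C3 is 1.72 Å long (bond order 0.77).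

How high does the path reach? The calculation gives a 17.1 kcal/mol barrier in electronic energy above the minimum at the reactant end of the path at B3LYP-D3(BJ)/def2-SVP in the gas phase. Beside it stands a 21.3 kcal/mol barrier in electronic energy above the minimum at the reactant end of the path at ωB97M-V/def2-TZVP//B3LYP-D3(BJ)/def2-SVP in the gas phase.

Where does the transition state lie? The transition state comes at 56% of the stretch of the path in which the bonds change, and judged by how far the bond changes have come, the transition state is central.

And the bond we are watching, O5-C3: where on the path does its change reach the midpoint? O5-C3 reaches half of its change at 57% of the stretch of the path in which the bonds change.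

Then we return to O5-C3 once more. 93% into the stretch of the path in which the bonds change, the electronic energy at B3LYP-D3(BJ)/def2-SVP in the gas phase stands at 6.3 kcal/mol above the minimum at the reactant end of the path; O5-C3 is 2.24 Å long (bond order 0.14). At 93% of that stretch the path is not yet at its end: the energy there lies 39.2 kcal/mol above the minimum at the product end of the path. For the whole step we have a -32.9 kcal/mol reaction energy in electronic energy between the minima at the two ends of the path at B3LYP-D3(BJ)/def2-SVP in the gas phase.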